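The substituents in this case stand on or beside the atoms that react. In the six-membered ring of `COC[C:1]1=[CH:3][C@@H:8](C)[N:4]=[N:7][CH2:5]1`, C8 carries a methyl group and one hydrogen and is bonded to N4, one end of the nitrogen-nitrogen double bond. C1 carries the methoxymethyl group and is bonded to C3, its partner in the ring's carbon-carbon double bond, and to C5, a methylene carbon bonded to N7.

The reaction as drawn is `COC[C:1]1=[CH:3][C@@H:8](C)[N:4]=[N:7][CH2:5]1>>COC[C:1](/[CH:3]=[CH:8]/C)=[CH2:5].[N:4]#[N:7]`. As drawn, from left to right, this step is a retro-Diels-Alder loss of dinitrogen from a 3,6-dihydropyridazine to a diene. Reading across the arrow, C8-N4 and C5-N7 break, N7-N4 rises to a triple bond, C3-C1 drops to a single bond, and C8-C3 and C1-C5 each rise to a double bond. The diene `[CH2:5]=[C:1](/[CH:3]=[CH:8]/C)COC` has the methoxymethyl group on C1 and the methyl group on C8, with C5 as its methylene end; the other product is `N#N`.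

The drawing leaves the energies open. How high is the saddle point above the reactant, what separates the two sides, and how far do these numbers differ from one level to another?

The saddle point and the minima on both sides were optimised at B3LYP-D3(BJ)/def2-SVP; each other level here is a single-point calculation on those structures. The level is B3LYP-D3(BJ)/def2-SVP in the gas phase and the energies are given in electronic energy, unless something else is named; a barrier is counted from the reactant at its lowest located minimum. The calculation gives an 8.6 kcal/mol barrier in electronic energy above the reactant at its lowest located minimum at B3LYP-D3(BJ)/def2-SVP in the gas phase. The full step comes to a reaction energy of -32.1 kcal/mol in electronic energy between the separate, relaxed molecules of the two sides at B3LYP-D3(BJ)/def2-SVP in the gas phase.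

A change of basis set comes next. Here the step shows a 7.6 kcal/mol barrier in electronic energy above the reactant at its lowest located minimum at B3LYP-D3(BJ)/6-31G(d)//B3LYP-D3(BJ)/def2-SVP in the gas phase. The step as a whole carries a reaction energy of -31.2 kcal/mol in electronic energy between the separate, relaxed molecules of the two sides at B3LYP-D3(BJ)/6-31G(d)//B3LYP-D3(BJ)/def2-SVP in the gas phase.

A second functional enters on the basis set of the optimisation. The step now has a 13.9 kcal/mol barrier in electronic energy above the reactant at its lowest located minimum at ωB97X-D/def2-SVP//B3LYP-D3(BJ)/def2-SVP in the gas phase. Its two sides stand at a reaction energy of -29.5 kcal/mol in electronic energy between the separate, relaxed molecules of the two sides at ωB97X-D/def2-SVP//B3LYP-D3(BJ)/def2-SVP in the gas phase. In electronic energy in the gas phase, the change from B3LYP-D3(BJ)/def2-SVP to ωB97X-D/def2-SVP//B3LYP-D3(BJ)/def2-SVP raises the barrier, counted from the reactant at its lowest located minimum, by 5.3 kcal/mol.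

The final level keeps this second functional and changes the basis set. The saddle point here corresponds to a 13.0 kcal/mol barrier in electronic energy above the reactant at its lowest located minimum at ωB97X-D/def2-TZVP//B3LYP-D3(BJ)/def2-SVP in the gas phase. The full step amounts to a reaction energy of -34.7 kcal/mol in electronic energy between the separate, relaxed molecules of the two sides at ωB97X-D/def2-TZVP//B3LYP-D3(BJ)/def2-SVP in the gas phase. In electronic energy in the gas phase, the change from B3LYP-D3(BJ)/def2-SVP to ωB97X-D/def2-TZVP//B3LYP-D3(BJ)/def2-SVP raises the barrier, counted from the reactant at its lowest located minimum, by 4.4 kcal/mol.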